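`CC1(C)OCO[C:9]1=[O:7].[H][H]`

Reading the drawing from the reacting carbon: C9 is the carbonyl carbon of a cyclic ester, double-bonded to O7, with a ring oxygen on one side and a ring carbon bearing two methyl groups on the other, and the partner is a hydrogen molecule: `CC1(C)OCO[C:9]1=[O:7].[H][H]>>CC1(C)OCO[CH:9]1[OH:7]`. A carbon-hydrogen bond forms, a hydrogen-oxygen bond forms, a hydrogen-hydrogen bond breaks and a carbon-oxygen double bond becomes a single bond: this step and the other members of its class, steps that start from two molecules, taken from a public data set and computed anew, share this pattern of bonds. Membership goes by the changing bonds and by which of them share an atom, not by what else the molecules bear; the largest member has 9 non-hydrogen atoms. The ring of the ester has five atoms: besides C9 and the dimethyl carbon it holds two oxygens with a methylene carbon between them. As drawn, C9 carries no hydrogen and O7 is bonded to C9 alone. The other molecule is nothing but Ha and Hb, joined by a single bond. Now the changes, by label. C9-Hb forms, joining Hb to the carbonyl carbon. O7-Ha forms, joining Ha to the carbonyl oxygen. In the same step Ha-Hb breaks and C9-O7 drops to a single bond. At the saddle point the reacting atoms C9, O7, Ha and Hb form a ring of four atoms, two of them from the ester and two from the hydrogen molecule. In the product C9 is a ring carbon bearing Hb and a hydroxyl group, whose oxygen O7 now bears Ha. In this class two molecules meet at the saddle point; level, geometries and harmonic frequencies: B3LYP-D3(BJ)/def2-SVP; ideal gases, 298.15 K, 1 atm each; barriers count from the separated molecules. Three terms lead from the electronic barrier to the free energy of activation: zero-point energy, thermal enthalpy, and minus the temperature times the entropy, each as a change. This step's barrier: 68.4 kcal/mol in electronic energy, 77.6 kcal/mol in free energy; the correction is +9.2 kcal/mol. By itself the entropy term is +9.1 kcal/mol: two molecules that moved freely are one unit at the saddle point, and that motion is now vibration. Among 44 steps of this class the correction runs from +8.0 kcal/mol to +10.2 kcal/mol in four cases of five, with +8.9 kcal/mol as its median; the step told here lies inside that range. For a further step of the class: its electronic barrier plus 8.9 kcal/mol, margin 1.3 kcal/mol: enough in at least four of five counted steps. Checked on this step itself: 77.3 kcal/mol from the rule, 77.6 kcal/mol from the calculation, a distance of 0.3 kcal/mol, inside the margin.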